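Let us read the changing bonds off the drawing: `[H]/N=C(C#C)/C=[CH:6]\[C:8](=O)[NH2:4]>>O=[C:8]=[NH:4].[H]/N=C(\C#C)C=[CH2:6]`. We have a primary amide hanging on one end of a carbon-carbon double bond, with an imine carbon bearing an ethynyl group at the other end. An amide hydrogen crosses to the alkene carbon: C6-H4 forms, N4-H4 breaks and C8-C6 breaks, inside a ring of four atoms. We draw the two fragments next to each other, and the product end of the path is one complex in which the product molecules lie side by side.

Atom by atom, the IAO charge, at B3LYP-D3(BJ)/def2-SVP, in e at the reactant end of the path, then at the transition state, then at the product end: H4 0.27, 0.28, 0.14; N4 -0.48, -0.56, -0.47; C8 0.43, 0.46, 0.51; C6 -0.16, -0.32, -0.26. C6 is the alkene carbon that carries the amide carbonyl group on the left of the arrow and a new hydrogen on the right, and among the named atoms C6 has become more negative by 0.16 e on the way to the transition state, more than any other.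

Again reactant end, transition state, product end of the path: the Wiberg orders (IAO basis, at B3LYP-D3(BJ)/def2-SVP) of the bonds that change: C6-H4 0.00, 0.51, 0.95; N4-H4 0.91, 0.28, 0.00; C8-C6 0.96, 0.60, 0.00; C8-N4 1.22, 1.52, 2.00. N4-H4 is one of the two bonds from the amide nitrogen to hydrogen, C8-C6 ties the carbonyl carbon to the alkene, and among the bonds that form or break the one furthest along at the transition state is N4-H4, which breaks, at 69% of its change in bond order; the one least far along is C8-C6, which breaks, at 38%. Over the bonds that form or break (C6-H4, N4-H4 and C8-C6), and not over those that only change their order, the synchronicity at the transition state comes to 0.86; at 1 all of them would have gone through the same share of their change in bond order. In the mode that belongs to the single imaginary frequency of 1280i cm-1 at the transition state, N4-H4 and C6-H4 have the largest shares of the stretching of the three forming and breaking bonds: 52% and 47%. At C6 two of the changing bonds meet, the one to the carbonyl carbon and the one to the arriving hydrogen. Added up over the changing bonds that end at one atom, the Wiberg orders at the reactant end of the path, at the transition state and at the product end come to: C6 (C6-H4 and C8-C6): 0.96, 1.11, 0.95, highest at the transition state.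

For this four-membered hydrogen transfer that releases the isocyanic acid fragment from the alkene carbon, the calculation gives a barrier in electronic energy above the minimum at the reactant end of the path at ωB97M-V/def2-TZVP//B3LYP-D3(BJ)/def2-SVP in the gas phase that comes to 78.8 kcal/mol.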